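I start from what is drawn. The methyl member pairs `C/[N:1]=[N+:7](/C)[O-:8]` with `[CH2:2]=[CH:5]OC`. The trifluoromethyl member pairs `C/[N+:7]([O-:8])=[N:1]/C(F)(F)F` with that same enol ether. N7 carries O8 and a methyl group in both. N1 is where they differ: a methyl group in the one, a trifluoromethyl group in the other. I fix that as the one change.

Now the bonds. N1-C2 forms. O8-C5 forms. N1-N7 drops to a single bond, and C2-C5 drops to a single bond too. The ring that closes has five atoms: C2, C5, O8, N7 and N1. The varied group sits directly on N1, an atom that gains a bond. C2 is a methylene end, and C5 bears the methoxy group. That is all the drawing tells me.

What would the change do? The forecaster reasoned that the methoxy group would push electron density onto C2. It expected the filled orbital of the alkene to work with the empty orbital of the dipole. The forecaster thought a methyl group on N1 would raise that empty orbital. A trifluoromethyl group should pull electron density off N1 and lower it. N1 should then be a much better acceptor for C2. The forecaster expected the trifluoromethyl member to have the lower barrier, and it guessed a definite size for the gap.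

Energies are given in electronic energy at ωB97M-V/def2-TZVP//B3LYP-D3(BJ)/def2-SVP in the gas phase, unless something else is named, and a barrier is counted from the separated molecules. Each member's transition state is the endo one; the exo paths are not compared here. First the direction: the blind forecast that the trifluoromethyl member would have the lower barrier holds: the barrier in electronic energy above the separated molecules at ωB97M-V/def2-TZVP//B3LYP-D3(BJ)/def2-SVP in the gas phase for the trifluoromethyl member, 22.7 kcal/mol, is lower than that for the methyl member, 28.5 kcal/mol. As for the size, in the calculation, the barrier in electronic energy above the separated molecules at ωB97M-V/def2-TZVP//B3LYP-D3(BJ)/def2-SVP in the gas phase of the trifluoromethyl member lies 5.8 kcal/mol below that of the methyl member. The blind forecast of 4.0 kcal/mol for the gap by which the trifluoromethyl member would lie below the other, both barriers taken in electronic energy above the separated molecules at ωB97M-V/def2-TZVP//B3LYP-D3(BJ)/def2-SVP in the gas phase, came out 1.8 kcal/mol too small, which counts as a hit.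

I take those barriers as settled and go on to the transition states. The group stands on N1. The next bond to ask about is N1-C2. The optimised structures have N1-C2 at 2.03 Å at the transition state of the methyl member and N1-C2 at 2.06 Å at the transition state of the trifluoromethyl member. Then I go to the other forming bond, O8-C5. O8-C5 at the transition state of the methyl member, 2.06 Å, is shorter than that bond at the transition state of the trifluoromethyl member, 2.11 Å.

Bond orders come next. The bond orders are of Wiberg's kind, in the IAO basis, at B3LYP-D3(BJ)/def2-SVP. How evenly do N1-C2 and O8-C5 change? The two members are about the same in the share of its change in bond order that N1-C2 has made and the share of its change in bond order that O8-C5 has made, all at the transition state.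

Where does each step end? The methyl member closes to `CO[C@H]1CN(C)N(C)O1`, and the trifluoromethyl member closes to `CO[C@H]1CN(C(F)(F)F)N(C)O1`. The reaction energy in electronic energy between the separate, relaxed molecules of the two sides at ωB97M-V/def2-TZVP//B3LYP-D3(BJ)/def2-SVP in the gas phase for the methyl member, -21.1 kcal/mol, is higher than that for the trifluoromethyl member, -30.6 kcal/mol.

I turn back to the two barriers for one more pair of numbers. The barrier in electronic energy above the separated molecules at B3LYP-D3(BJ)/def2-SVP in the gas phase for the trifluoromethyl member, 15.2 kcal/mol, is lower than that for the methyl member, 22.4 kcal/mol.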